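In `O[C@H:8]1[CH2:1][C@H:2]2N[C@@H:6]12>>O[CH:8]=[CH:6]N[CH:2]=[CH2:1]`, which bonds have to be made and broken between C8, C1, C2 and C6? The steps classed with this one are steps that start from one molecule, taken from two public data sets and computed anew; they share one pattern of bonds with it: two carbon-carbon bonds break and two carbon-carbon single bonds become double bonds. Of a structure only the changing bonds, and which of them have an atom in common, decide on membership; 10 non-hydrogen atoms is the largest member's size.

Now read the reactant with me. What do you see on the left? You see a bicyclic amino alcohol. A four-membered carbon ring runs through C8, C1, C2 and C6, and a three-membered ring closes across C2 and C6 through the nitrogen, so the two rings share one edge. What sits on the carbons? C8 bears the hydroxyl group and one hydrogen, C1 is a methylene carbon, and C2 and C6 each bear one hydrogen and the ring nitrogen, which carries a hydrogen of its own.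

Which bonds go? C8-C1 breaks, in the four-membered ring alone. C2-C6 breaks as well, and this is the edge that the two rings share. What replaces them? C8-C6 rises to a double bond, and C1-C2 rises to a double bond. At the saddle point, the reacting atoms form a ring of four atoms.

What do you have on the right? You have an open chain with the nitrogen between C2 and C6, an enol at the C8 end and a methylene end at C1.

Both barriers are electronic energies in the gas phase, counted from the minimum at the reactant end of the path, on geometries from B3LYP-D3(BJ)/def2-SVP. 72.1 kcal/mol at B3LYP-D3(BJ)/def2-SVP, 77.0 kcal/mol at ωB97M-V/def2-TZVP: this step's barrier moves by +4.9 kcal/mol between the two. Among the 67 steps of its class computed alike the median move is +4.6 kcal/mol; between +2.3 kcal/mol and +6.7 kcal/mol lie eight of ten: this step lies inside that span. The barrier at ωB97M-V/def2-TZVP of a next step computed alike is estimated by its barrier at B3LYP-D3(BJ)/def2-SVP with the class's median added, give or take 2.3 kcal/mol: eight of ten or more of the counted steps lay inside. This step's own barriers, 72.1 kcal/mol at B3LYP-D3(BJ)/def2-SVP and 77.0 kcal/mol at ωB97M-V/def2-TZVP, differ by 4.9 kcal/mol; once the median is added the distance is 0.3 kcal/mol (the sum: 76.7 kcal/mol): within the allowance. This step is itself among the 67 steps counted.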